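All the forecaster had to go on was the drawn reaction, `C[C:1]1=[CH:9][CH2:6][CH2:5][CH2:3][NH:4]1>>[H]/[N:4]=[C:1](\C)[CH:9]=[CH2:6].[CH2:3]=[CH2:5]`, along with the list of bonds that change and the questions to be answered. No energy, no length and no bond order was on view. The reactant `C[C:1]1=[CH:9][CH2:6][CH2:5][CH2:3][NH:4]1` is a six-membered ring with a methyl group on C1, a double bond from C1 to C9, and N4 carrying one hydrogen. On the product side stand two molecules, `[H]/[N:4]=[C:1](\C)[CH:9]=[CH2:6]` and `[CH2:3]=[CH2:5]`. Reading one side against the other, C5-C6 breaks and C3-N4 breaks. C5-C3 rises to a double bond, C1-N4 rises to a double bond, C1-C9 drops to a single bond, and C9-C6 rises to a double bond. The two carbons C3 and C5 leave as the small product, and the other four reacting atoms stay in the imine.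

The forecaster reasoned that two strong single bonds must be given up and that the new double bonds would repay only part of that cost. It expected the nitrogen to make the job cheaper than it would be in a ring made of carbon alone. The forecaster argued that a carbon-nitrogen bond is weaker than a carbon-carbon bond, and that the lone pair on nitrogen should help electrons toward the new imine. The methyl group on C1 was thought to give the imine carbon some slight support. On the lengths, the forecaster judged the carbon-nitrogen bond the weaker and more polarisable of the two, so it expected that bond to be the more stretched. Both breaking bonds should, in the forecaster's view, be well away from their reactant lengths while the fragments would not yet be apart. The forecaster pictured the two bonds as only partly broken and concluded that the transition state would be central.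

Bond orders (Wiberg, IAO basis) and IAO charges are ours, at B3LYP-D3(BJ)/def2-SVP on the geometries of the RGD1 data set. The saddle point and the energies are that set's own: electronic energies at B3LYP-D3/TZVP in the gas phase, each side as the set optimised it, each molecule on its own. The set assigned the saddle point to this reaction with a trained classifier, and it reports no path followed from it at a DFT level.

At the saddle point the reacting atoms form a ring of six atoms. In the optimised structure one finds C5-C6 measuring 2.14 Å at the transition state. For this carbon-carbon distance, the forecast of 2.15 Å for C5-C6 is 0.01 Å longer than the calculated value and counts as a hit. The other breaking bond appears with C3-N4 measuring 2.16 Å. The forecast of 2.25 Å for C3-N4 is 0.09 Å longer than the calculated value and counts as a hit.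

Bond orders tell how much bonding is left at these distances. Here the bond order of C5-C6 at the transition state, 0.42, and that of C3-N4, 0.38, are about the same. Among the bonds that change their order, the calculation has a C5-C3 bond order of 1.50 at the transition state, a C1-N4 bond order of 1.54 and a C9-C6 bond order of 1.48. The former ring double bond shows a C1-C9 bond order of 1.32. Counted as shares of each bond's change: C5-C6 stands at 58% of its change in bond order, and C3-N4 stands at 62% of its change in bond order. As to where the saddle point sits between the two sides, the blind forecast that the transition state would be central does not hold: the transition state is late.

Now the energies. Splitting the ring into its two products comes with a 32.8 kcal/mol reaction energy. For the way back, the data set has a reverse barrier above the separate products that comes to 21.5 kcal/mol. The forward climb comes out as a 54.3 kcal/mol barrier above the reactant. On that height, the blind forecast of 55.0 kcal/mol for the barrier lies 0.7 kcal/mol over the calculated value and counts as a hit.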